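Two bonds have to be made in `COc1ccc([C:6]#[N+:1][O-:3])cc1.N#C[C:9]#[C:8]C#N>>COc1ccc(-[c:6]2[n:1][o:3][c:8](C#N)[c:9]2C#N)cc1`: C6-C9 and O3-C8. C6, which carries the methoxyphenyl ring, joins C9, and O3, which carries the formal negative charge, joins C8. Neither partner loses a bond outright in the drawing: C6, N1 and O3 stay linked as a chain, and C9 and C8 stay bonded to each other, each with its cyano group. The two new bonds tie these two pieces into a ring of five atoms, C6, N1, O3, C8 and C9, as the product shows. As drawn, from left to right, this step is a 1,3-dipolar cycloaddition of a nitrile oxide to an alkyne.

At the saddle point of this step, the reacting atoms form a ring of five atoms. This saddle point and the minima on both sides were optimised at B3LYP-D3(BJ)/def2-SVP, and every other level is a single point on those geometries. How high is the barrier, and how far does the number differ from level to level? What does going to B3LYP-D3(BJ)/def2-TZVP do to it, and what does going to ωB97X-D/def2-TZVP do? Unless something else is named, an energy here is an electronic energy at B3LYP-D3(BJ)/def2-SVP in the gas phase and a barrier is counted from the separated molecules. The change of basis set comes next: set against B3LYP-D3(BJ)/def2-SVP, B3LYP-D3(BJ)/def2-TZVP//B3LYP-D3(BJ)/def2-SVP raises the barrier, counted from the separated molecules, by 1.6 kcal/mol; both barriers are in electronic energy in the gas phase. A second functional enters at the remaining level, which differs from the geometry's own in its basis set as well: set against B3LYP-D3(BJ)/def2-SVP, ωB97X-D/def2-TZVP//B3LYP-D3(BJ)/def2-SVP raises the barrier, counted from the separated molecules, by 5.2 kcal/mol; both barriers are in electronic energy in the gas phase. Now the barriers themselves, in the same order of levels: on the geometries optimised at B3LYP-D3(BJ)/def2-SVP, the saddle point's and those of the minima on both sides, the barrier in electronic energy above the separated molecules in the gas phase comes to 6.3 kcal/mol at B3LYP-D3(BJ)/def2-SVP, 7.9 kcal/mol at B3LYP-D3(BJ)/def2-TZVP and 11.5 kcal/mol at ωB97X-D/def2-TZVP.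

The other end of the path is the ring product `COc1ccc(-[c:6]2[n:1][o:3][c:8](C#N)[c:9]2C#N)cc1`, with a cyano group on each of C8 and C9. What energy separates the two sides of the step? The calculation gives a -74.9 kcal/mol reaction energy at B3LYP-D3(BJ)/def2-SVP in the gas phase, in electronic energy, between the separate, relaxed molecules of the two sides. Next in the order of levels stands a -70.5 kcal/mol reaction energy at B3LYP-D3(BJ)/def2-TZVP//B3LYP-D3(BJ)/def2-SVP in the gas phase, in electronic energy, between the separate, relaxed molecules of the two sides. The third level gives a -78.5 kcal/mol reaction energy at ωB97X-D/def2-TZVP//B3LYP-D3(BJ)/def2-SVP in the gas phase, in electronic energy, between the separate, relaxed molecules of the two sides.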